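Let me start with the drawing. `C[Si](C)(C)C[N:1]=[N+:4]=[N-:6].FC[C:2]#[CH:8]>>C[Si](C)(C)C[n:1]1[n:4][n:6][c:2](CF)[cH:8]1`. N1 is the azide nitrogen that carries a methylene group, and that methylene carries the trimethylsilyl group. N4 is the middle nitrogen of the chain. N6 is the other end of the chain and bears no substituent. On the alkyne, C8 is the end carbon and bears one hydrogen. C2 is the inner carbon and bears the fluoromethyl group. The fluorine is on the carbon next to C2.

Now the right-hand side. N1-C8 forms. N6-C2 forms. That gives the product a ring of five atoms: N1, N4, N6, C2 and C8. C8 keeps its hydrogen. C2 keeps the fluoromethyl group. The methylene with its silicon group stays on N1.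

The step drawn here, read from left to right, is a 1,3-dipolar cycloaddition of an azide to an alkyne.

I fix the ground next. The saddle point and the minima on both sides were optimised at B3LYP-D3(BJ)/def2-SVP, in the gas phase. At that saddle point the reacting atoms form a ring of five atoms. Every other level here is a single point on those geometries. So I have three questions. How high is the barrier at the geometry's own level? What does each other level give for the barrier and for the reaction energy? How large is each shift?

Unless something else is named, an energy here is an electronic energy at B3LYP-D3(BJ)/def2-SVP in the gas phase and a barrier is counted from the separated molecules. The step faces a 10.6 kcal/mol barrier in electronic energy above the separated molecules at B3LYP-D3(BJ)/def2-SVP in the gas phase. Between its two sides stands a reaction energy that comes to -79.6 kcal/mol in electronic energy between the separate, relaxed molecules of the two sides at B3LYP-D3(BJ)/def2-SVP in the gas phase.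

Now the other levels, one after another. I begin with M06-2X/6-31G(d). What does it give for the step? The calculation arrives at a 14.3 kcal/mol barrier in electronic energy above the separated molecules at M06-2X/6-31G(d)//B3LYP-D3(BJ)/def2-SVP in the gas phase. For the whole step I note a reaction energy that comes to -85.2 kcal/mol in electronic energy between the separate, relaxed molecules of the two sides at M06-2X/6-31G(d)//B3LYP-D3(BJ)/def2-SVP in the gas phase. In electronic energy in the gas phase, the change from B3LYP-D3(BJ)/def2-SVP to M06-2X/6-31G(d)//B3LYP-D3(BJ)/def2-SVP raises the barrier, counted from the separated molecules, by 3.7 kcal/mol.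

I move on to ωB97X-D/6-311+G(d,p). What stands there? The step carries a 16.0 kcal/mol barrier in electronic energy above the separated molecules at ωB97X-D/6-311+G(d,p)//B3LYP-D3(BJ)/def2-SVP in the gas phase. Its two sides are separated by a reaction energy that comes to -80.3 kcal/mol in electronic energy between the separate, relaxed molecules of the two sides at ωB97X-D/6-311+G(d,p)//B3LYP-D3(BJ)/def2-SVP in the gas phase. In electronic energy in the gas phase, the change from B3LYP-D3(BJ)/def2-SVP to ωB97X-D/6-311+G(d,p)//B3LYP-D3(BJ)/def2-SVP raises the barrier, counted from the separated molecules, by 5.4 kcal/mol.

One level remains, ωB97M-V/def2-TZVP. What does this one give? I write down a 16.0 kcal/mol barrier in electronic energy above the separated molecules at ωB97M-V/def2-TZVP//B3LYP-D3(BJ)/def2-SVP in the gas phase. Beside it I place a reaction energy that comes to -79.7 kcal/mol in electronic energy between the separate, relaxed molecules of the two sides at ωB97M-V/def2-TZVP//B3LYP-D3(BJ)/def2-SVP in the gas phase. In electronic energy in the gas phase, the change from B3LYP-D3(BJ)/def2-SVP to ωB97M-V/def2-TZVP//B3LYP-D3(BJ)/def2-SVP raises the barrier, counted from the separated molecules, by 5.4 kcal/mol.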